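`C/[CH:9]=[CH:3]/[CH2:5][O:2]/[CH:8]=[CH:1]\[N+](=O)[O-]`

Take C1-C9, the bond to be made, and O2-C5, the bond to be broken, in `C/[CH:9]=[CH:3]/[CH2:5][O:2]/[CH:8]=[CH:1]\[N+](=O)[O-]>>C[C@@H:9]([CH:3]=[CH2:5])[C@H:1]([N+](=O)[O-])[CH:8]=[O:2]`. The step drawn here, read from left to right, is a Claisen-type [3,3]-sigmatropic rearrangement of an allyl vinyl or allyl aryl ether, sulfide or amine. What is the reactant? It is an ether, with O2 joined to two carbons. On one side stands C5, a methylene carbon bound to C3, and C3 carries a double bond to C9, which bears a methyl group; that methyl group and C5 lie trans across the double bond. On the other side stands C8, which carries a double bond to C1, and C1 bears the nitro group, cis to O2. What changes beyond the two bonds you began with? C8-O2 rises to a double bond, C1-C8 drops to a single bond, C5-C3 rises to a double bond and C3-C9 drops to a single bond. And what is new in the product? It is an aldehyde with C8 as its carbonyl carbon. C1 now bears the nitro group, the aldehyde carbon and C9, while C9 bears the methyl group and a vinyl group that ends in C5. Measured from the reactant at its lowest located minimum, the two barriers share one level, B3LYP-D3(BJ)/def2-SVP in the gas phase, which also gave geometries and harmonic frequencies; in this class one molecule passes through the saddle point. A barrier with zero-point energy is the electronic barrier plus the change in the energy that vibrations retain at absolute zero. This step's barrier goes from 23.6 kcal/mol in electronic energy to 22.1 kcal/mol with zero-point energy: by -1.5 kcal/mol. -1.4 kcal/mol is the median correction over 2,211 of the class's steps, and -1.8 kcal/mol to -0.9 kcal/mol holds four in five of them; the step told here lies inside that range. An estimate for a further step of the class: its electronic barrier with 1.4 kcal/mol taken off, give or take 0.5 kcal/mol; at least four counted steps in five bear that out. On this step the rule predicts 22.2 kcal/mol, the calculation finds 22.1 kcal/mol, 0.1 kcal/mol away, inside the margin.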